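Let us start with the bonds. In `C[C:4](=O)[C:2](C)(O)[NH:1][NH2:5]` the bond C4-N5 forms, while C2-C4 breaks and N1-N5 breaks. C2-N1, drawn single in the reactant, rises to a double bond in the product. We read the connectivity off the drawing: C4 is the acetyl carbon, and it is attached to C2. C2 carries a methyl group, a hydroxyl group and N1. N1 carries the terminal amino nitrogen N5. So the chain runs C4, C2, N1, N5, and the acetyl carbon has to let go of C2 and pick up N5 at the other end of that chain. What leaves the board is the amide `CC(N)=O` and the imidic acid `[H]/N=C(\C)O`.

At the saddle point the reacting atoms C4, C2, N1 and N5 form a ring of four atoms. All the bond changes belong to this single step.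

Now we need energies, and we have to say how we count them: energies are given in electronic energy at B3LYP-D3(BJ)/def2-SVP in the gas phase, unless something else is named, and a barrier is counted from the minimum at the reactant end of the path. The saddle point and the minima on both sides were optimised at that level, and every other level is a single point on those structures.

How high is the climb at the geometry's own level? The calculation finds a barrier of 54.6 kcal/mol in electronic energy above the minimum at the reactant end of the path at B3LYP-D3(BJ)/def2-SVP in the gas phase. And where does the path end? We get a reaction energy in electronic energy between the minima at the two ends of the path at B3LYP-D3(BJ)/def2-SVP in the gas phase that comes to -42.9 kcal/mol.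

What happens to these numbers when we keep the structures and change the level? We go through the levels one by one, beginning with the same functional and basis set minus the dispersion term. Here we have a barrier of 55.0 kcal/mol in electronic energy above the minimum at the reactant end of the path at B3LYP/def2-SVP//B3LYP-D3(BJ)/def2-SVP in the gas phase. Against the starting level, going from B3LYP-D3(BJ)/def2-SVP to B3LYP/def2-SVP//B3LYP-D3(BJ)/def2-SVP, in electronic energy in the gas phase, moves the barrier, counted from the minimum at the reactant end of the path, by 0.4 kcal/mol, which counts as about the same. The step then has a reaction energy in electronic energy between the minima at the two ends of the path at B3LYP/def2-SVP//B3LYP-D3(BJ)/def2-SVP in the gas phase that comes to -46.1 kcal/mol.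

Next on the board is the first of the two triple-zeta levels. It yields a barrier of 62.5 kcal/mol in electronic energy above the minimum at the reactant end of the path at M06-2X/def2-TZVP//B3LYP-D3(BJ)/def2-SVP in the gas phase. In terms of the shift, going from B3LYP-D3(BJ)/def2-SVP to M06-2X/def2-TZVP//B3LYP-D3(BJ)/def2-SVP, in electronic energy in the gas phase, raises the barrier, counted from the minimum at the reactant end of the path, by 7.9 kcal/mol. For the two ends we write down a reaction energy in electronic energy between the minima at the two ends of the path at M06-2X/def2-TZVP//B3LYP-D3(BJ)/def2-SVP in the gas phase that comes to -39.5 kcal/mol.

One level remains. The single points return a barrier of 60.6 kcal/mol in electronic energy above the minimum at the reactant end of the path at ωB97M-V/def2-TZVP//B3LYP-D3(BJ)/def2-SVP in the gas phase, along with a reaction energy in electronic energy between the minima at the two ends of the path at ωB97M-V/def2-TZVP//B3LYP-D3(BJ)/def2-SVP in the gas phase that comes to -39.6 kcal/mol. As for the distance from where we began, going from B3LYP-D3(BJ)/def2-SVP to ωB97M-V/def2-TZVP//B3LYP-D3(BJ)/def2-SVP, in electronic energy in the gas phase, raises the barrier, counted from the minimum at the reactant end of the path, by 6.1 kcal/mol.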